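What has to happen between `Br/[CH:4]=[CH:6]/[CH:1]=[CH2:5]` and `C1CC1[CH:9]=[O:8]`? Two new bonds are needed: C5-C9 forms, and C4-O8 forms. Inside the four-carbon chain, C5-C1 drops to a single bond, C6-C4 drops to a single bond, and C1-C6 rises to a double bond. In the aldehyde, C9-O8 drops to a single bond. The outcome is `Br[C@@H:4]1[CH:6]=[CH:1][CH2:5][C@@H:9](C2CC2)[O:8]1`, a six-membered ring as drawn, with bromine on C4 next to the ring oxygen and the cyclopropyl group on C9.

At the saddle point the reacting atoms form a ring of six, and its shape is exo. That structure, like the minima on both sides of it, was optimised at B3LYP-D3(BJ)/def2-SVP in the gas phase. Every other level named below is a single point on those same structures.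

A sceptic now wants to know what a barrier quoted for this step is worth. How high is it at the level that found the geometries? What does each of the other levels say for the very same structures? And by how much does each differ from the starting value? Before any answer, the convention must be fixed: barriers are counted from the separated molecules; unless something else is named they are given in electronic energy, in the gas phase, at B3LYP-D3(BJ)/def2-SVP.

The first thing to know is the full set of values, and here the barrier in electronic energy above the separated molecules in the gas phase, always with the saddle point and the minima on both sides as optimised at B3LYP-D3(BJ)/def2-SVP, comes to 25.5 kcal/mol at B3LYP-D3(BJ)/def2-SVP, 32.1 kcal/mol at B3LYP/6-31G(d), 32.8 kcal/mol at B3LYP/def2-SVP, 24.7 kcal/mol at B3LYP-D3(BJ)/6-31G(d), 29.8 kcal/mol at M06-2X/def2-TZVP and 29.3 kcal/mol at ωB97M-V/def2-TZVP.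

The next thing to know is what lies on the far side of the saddle point. For the geometry's own level the computed result is a reaction energy in electronic energy between the separate, relaxed molecules of the two sides at B3LYP-D3(BJ)/def2-SVP in the gas phase that comes to -30.8 kcal/mol. Among the single points, one finds a reaction energy in electronic energy between the separate, relaxed molecules of the two sides at B3LYP/6-31G(d)//B3LYP-D3(BJ)/def2-SVP in the gas phase that comes to -23.7 kcal/mol. A further single point yields a reaction energy in electronic energy between the separate, relaxed molecules of the two sides at ωB97M-V/def2-TZVP//B3LYP-D3(BJ)/def2-SVP in the gas phase that comes to -30.3 kcal/mol.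

What remains is the distance of each barrier from the starting value, level by level. Where the dispersion term is absent and the basis set is exchanged, in electronic energy in the gas phase, the change from B3LYP-D3(BJ)/def2-SVP to B3LYP/6-31G(d)//B3LYP-D3(BJ)/def2-SVP raises the barrier, counted from the separated molecules, by 6.6 kcal/mol. Where the basis set is kept, in electronic energy in the gas phase, the change from B3LYP-D3(BJ)/def2-SVP to B3LYP/def2-SVP//B3LYP-D3(BJ)/def2-SVP raises the barrier, counted from the separated molecules, by 7.3 kcal/mol. Where the dispersion term is kept and the basis set alone is exchanged, in electronic energy in the gas phase, the change from B3LYP-D3(BJ)/def2-SVP to B3LYP-D3(BJ)/6-31G(d)//B3LYP-D3(BJ)/def2-SVP moves the barrier, counted from the separated molecules, by 0.7 kcal/mol, which counts as about the same. Then come the two triple-zeta single points: in electronic energy in the gas phase, the change from B3LYP-D3(BJ)/def2-SVP to M06-2X/def2-TZVP//B3LYP-D3(BJ)/def2-SVP raises the barrier, counted from the separated molecules, by 4.3 kcal/mol. Finally, in electronic energy in the gas phase, the change from B3LYP-D3(BJ)/def2-SVP to ωB97M-V/def2-TZVP//B3LYP-D3(BJ)/def2-SVP raises the barrier, counted from the separated molecules, by 3.8 kcal/mol.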